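In `O=C(C1CCC1)[N:9]1[CH:5]=[CH:2][CH2:7]1>>O=C(C1CCC1)/[N:9]=[CH:5]/[CH:2]=[CH2:7]` one bond has to break, N9-C7, and no new bond between two separate atoms has to be made. N9 carries the acyl group with its cyclobutyl ring and stands in a four-membered ring with C5, C2 and C7. The double bond moves as well: N9-C5 rises to a double bond, C2-C7 rises to a double bond, and C5-C2 drops to a single bond. The cyclobutyl ring on the carbonyl carbon stays as drawn on both sides. The step drawn here, read from left to right, is a ring opening of N-acyl-2-azetines to N-acyl-1-azadienes.

A synthetic chemist looking at this drawing has three plain questions. How high is the barrier to breaking N9-C7? How far does that number differ when the same structures go to another level? Where does the open chain lie against the ring?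

The saddle point and the minima on both sides were optimised at B3LYP-D3(BJ)/def2-SVP, and every other level in this account is a single point on those structures. The setting, unless another is named: electronic energy, B3LYP-D3(BJ)/def2-SVP, the gas phase, with a barrier measured from the reactant at its lowest located minimum.

The ring opening faces a barrier of 34.0 kcal/mol above the reactant at its lowest located minimum, in electronic energy at B3LYP/6-31G(d)//B3LYP-D3(BJ)/def2-SVP in the gas phase. The next single point gives the step a barrier of 36.0 kcal/mol above the reactant at its lowest located minimum, in electronic energy at B3LYP/def2-SVP//B3LYP-D3(BJ)/def2-SVP in the gas phase. The optimisation's own level gives it a barrier of 35.7 kcal/mol above the reactant at its lowest located minimum, in electronic energy at B3LYP-D3(BJ)/def2-SVP in the gas phase. Next in the row comes a barrier of 32.8 kcal/mol above the reactant at its lowest located minimum, in electronic energy at B3LYP-D3(BJ)/def2-TZVP//B3LYP-D3(BJ)/def2-SVP in the gas phase. A change of functional ends the row with a barrier of 40.3 kcal/mol above the reactant at its lowest located minimum, in electronic energy at PBE0-D3(BJ)/def2-SVP//B3LYP-D3(BJ)/def2-SVP in the gas phase.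

Now the open chain against the ring, in the same order of levels. The step starts with a -15.3 kcal/mol reaction energy between the reactant and the product, each at its lowest located minimum, in electronic energy at B3LYP/6-31G(d)//B3LYP-D3(BJ)/def2-SVP in the gas phase. The next entry is a -13.2 kcal/mol reaction energy between the reactant and the product, each at its lowest located minimum, in electronic energy at B3LYP/def2-SVP//B3LYP-D3(BJ)/def2-SVP in the gas phase. The optimisation's own level has a -12.2 kcal/mol reaction energy between the reactant and the product, each at its lowest located minimum, in electronic energy at B3LYP-D3(BJ)/def2-SVP in the gas phase. Then comes a -15.6 kcal/mol reaction energy between the reactant and the product, each at its lowest located minimum, in electronic energy at B3LYP-D3(BJ)/def2-TZVP//B3LYP-D3(BJ)/def2-SVP in the gas phase. The row ends on a -6.0 kcal/mol reaction energy between the reactant and the product, each at its lowest located minimum, in electronic energy at PBE0-D3(BJ)/def2-SVP//B3LYP-D3(BJ)/def2-SVP in the gas phase.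

That leaves each single point laid beside the level of the geometry, with the barrier as the number to watch. For the opening entry of the row, set against B3LYP-D3(BJ)/def2-SVP, B3LYP/6-31G(d)//B3LYP-D3(BJ)/def2-SVP lowers the barrier, counted from the reactant at its lowest located minimum, by 1.7 kcal/mol; both barriers are in electronic energy in the gas phase. For the entry after it, set against B3LYP-D3(BJ)/def2-SVP, B3LYP/def2-SVP//B3LYP-D3(BJ)/def2-SVP moves the barrier, counted from the reactant at its lowest located minimum, by 0.3 kcal/mol: the two values count as about the same; both barriers are in electronic energy in the gas phase. Moving on to the third single point, set against B3LYP-D3(BJ)/def2-SVP, B3LYP-D3(BJ)/def2-TZVP//B3LYP-D3(BJ)/def2-SVP lowers the barrier, counted from the reactant at its lowest located minimum, by 2.9 kcal/mol; both barriers are in electronic energy in the gas phase. For the change of functional, set against B3LYP-D3(BJ)/def2-SVP, PBE0-D3(BJ)/def2-SVP//B3LYP-D3(BJ)/def2-SVP raises the barrier, counted from the reactant at its lowest located minimum, by 4.6 kcal/mol; both barriers are in electronic energy in the gas phase.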